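In `CC[C:7](C)=[N+:6]=[N-:3].CC(=O)OCC[C:4]#[CH:9]>>CC[C@:7]1(C)[N:6]=[N:3][CH:9]=[C:4]1CCOC(C)=O`, C7 carries a methyl group and an ethyl group and is bonded to N6, the central atom of the diazo unit, with N3 at its end; N6 bears the formal positive charge and N3 the negative one. On the other partner, C4 carries a two-carbon chain that ends in an acetate ester, while C9 is the terminal alkyne carbon and carries hydrogen. The step drawn here, read from left to right, is a 1,3-dipolar cycloaddition of a diazo compound to an alkyne. Reading the two sides against each other, C7-C4 forms and N3-C9 forms, and C7, N6, N3, C9 and C4 end up in one five-membered ring. C7-N6 drops to a single bond. C4-C9, a triple bond in the alkyne, is a double bond in the ring.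

That much the drawing settles. It leaves open what "the barrier" of this one saddle point is. How high does the saddle point stand? From which starting point is that height counted, and how far apart do the possible starting points lie? How much does the number move when the same structures are evaluated at other levels?

Unless something else is named, barriers are counted from the separated molecules and given in electronic energy, in the gas phase, at ωB97M-V/def2-TZVP//B3LYP-D3(BJ)/def2-SVP. The two partners face a barrier that comes to 11.3 kcal/mol in electronic energy above the separated molecules at ωB97M-V/def2-TZVP//B3LYP-D3(BJ)/def2-SVP in the gas phase. They also form a complex, a minimum at the reactant end of the path, and this minimum serves as a second zero. Measured from it, the same saddle point has a barrier that comes to 17.4 kcal/mol in electronic energy above the complex of the two partners at ωB97M-V/def2-TZVP//B3LYP-D3(BJ)/def2-SVP in the gas phase. How far apart do the two zeros lie at the level of the geometries? Counted from the complex of the two partners the barrier in electronic energy at B3LYP-D3(BJ)/def2-SVP in the gas phase is 8.4 kcal/mol higher than counted from the separated molecules. Keep basis-set superposition in mind: with a double-zeta basis, partners that sit close use each other's basis functions, so the complex and the saddle point both come out a few kcal/mol too low relative to the separated molecules.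

The zero now stays at the separated molecules, and the method is what varies. Keeping the structures of the saddle point and of the minima on both sides as B3LYP-D3(BJ)/def2-SVP gave them, the barrier in electronic energy above the separated molecules in the gas phase is 7.5 kcal/mol at B3LYP-D3(BJ)/def2-SVP, 9.7 kcal/mol at M06-2X/6-31G(d), 11.2 kcal/mol at ωB97X-D/6-311+G(d,p), 13.3 kcal/mol at ωB97X-D/def2-TZVP and 11.3 kcal/mol at ωB97M-V/def2-TZVP. Each entry can also be set against the level of the geometries. On that reference, going from B3LYP-D3(BJ)/def2-SVP to M06-2X/6-31G(d)//B3LYP-D3(BJ)/def2-SVP, in electronic energy in the gas phase, raises the barrier, counted from the separated molecules, by 2.2 kcal/mol. In the same way, going from B3LYP-D3(BJ)/def2-SVP to ωB97X-D/6-311+G(d,p)//B3LYP-D3(BJ)/def2-SVP, in electronic energy in the gas phase, raises the barrier, counted from the separated molecules, by 3.7 kcal/mol, and going from B3LYP-D3(BJ)/def2-SVP to ωB97X-D/def2-TZVP//B3LYP-D3(BJ)/def2-SVP, in electronic energy in the gas phase, raises the barrier, counted from the separated molecules, by 5.8 kcal/mol.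

Where does the step lead? The path ends with a reaction energy of -49.3 kcal/mol in electronic energy between the minima at the two ends of the path at B3LYP-D3(BJ)/def2-SVP in the gas phase. The calculation arrives at a reaction energy of -54.5 kcal/mol in electronic energy between the minima at the two ends of the path at ωB97M-V/def2-TZVP//B3LYP-D3(BJ)/def2-SVP in the gas phase.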